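Which bonds have to be made and broken, by their atom labels, in `COC[CH2:3][C:4](C)(C)[N+:9](=[O:2])[O-:5]>>COC[CH:3]=[C:4](C)C.[N:9](=[O:2])[OH:5]`?

The step drawn here, read from left to right, is a five-centre loss of nitrous acid from a nitroalkane.

One bond is new on the product side: H3-O5. Two bonds are gone: H3-C3 and C4-N9. In the same step, C3-C4 rises to a double bond.

What is the molecule on the left? `COC[CH2:3][C:4](C)(C)[N+:9](=[O:2])[O-:5]` is a neutral tertiary nitroalkane with an ether oxygen in its chain. N9 stands on C4, and C4 also carries two methyl groups. The nitro group is drawn with a formal plus charge on N9, a formal minus charge on O5, and a double bond from N9 to O2.

Where does the hydrogen come from? C3 is the methylene carbon bonded to C4, and it carries a methoxymethyl group. H3 is one of its two hydrogens. The hydrogen that is lost and the nitro group therefore stand on adjacent carbons.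

What stands on the right? There are two molecules. `COC[CH:3]=[C:4](C)C` is a trisubstituted alkene that is also an ether, with one hydrogen on C3 and none on C4. `[O:2]=[N:9][OH:5]` is nitrous acid: O5 now carries the former H3, and neither N9 nor O5 bears a formal charge.

The level is B3LYP-D3(BJ)/def2-SVP in the gas phase, for geometries and harmonic frequencies too; throughout this class one molecule becomes two; each reaction energy is the difference between the separate, relaxed molecules of the two sides: what the product side has, less what the reactant side has; each species counts as an ideal gas at 1 atm, 298.15 K; what is called the entropy term is minus the temperature times the change of entropy: plus where entropy is lost, minus where it is gained. This step's reaction energy: 28.1 kcal/mol in electronic energy, 10.6 kcal/mol in free energy; the correction is -17.5 kcal/mol. -14.3 kcal/mol is the entropy term by itself: splitting one molecule into two trades vibration for translation and rotation; the remaining -3.2 kcal/mol of the correction comes from zero-point energy and thermal enthalpy. Over 8,900 computed steps of every class in which one molecule becomes two (up to 27 non-hydrogen atoms), the median of the corrections is -15.2 kcal/mol and four in five fall between -17.1 kcal/mol and -13.4 kcal/mol; without a class to go by, the rule by the count of molecules gives the estimate: the electronic reaction energy less 15.2 kcal/mol, with a margin of 1.9 kcal/mol. That margin comes from the steps counted, most of which lose a small molecule, and does not hold for every class: many steps that split a molecule take off about 18 kcal/mol. Counting this class alone, 94 steps give a median correction of -16.6 kcal/mol, four in five between -17.7 kcal/mol and -15.7 kcal/mol; the step told here stands inside that range. To estimate the reaction energy in free energy of a further step of this class, take 16.6 kcal/mol off its electronic reaction energy and allow a margin of 1.1 kcal/mol, that range's farthest reach from its median, which covers at least four in five of the counted steps; the margins told here describe the correction's spread, not the reaction energy's accuracy. On this step, by the count of molecules alone, 28.1 kcal/mol less 15.2 kcal/mol gives 12.9 kcal/mol, which lies 2.3 kcal/mol from the computed 10.6 kcal/mol: outside the count's margin of 1.9 kcal/mol. By the class's rule the estimate is 28.1 kcal/mol less 16.6 kcal/mol, or 11.5 kcal/mol: a gap of 0.9 kcal/mol to the computed 10.6 kcal/mol, inside that rule's margin of 1.1 kcal/mol; the nearer estimate is the class's.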